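A: Look at what sits on the reacting atoms in `c1cc([C:6]([O:8][CH2:7][CH:2]=[CH2:1])=[S:5])ccn1>>c1cc([C:6](=[O:8])[S:5][CH2:1][CH:2]=[CH2:7])ccn1`. On the left, C6 carries a pyridine ring, a double bond to S5 and a single bond to O8. O8 in turn holds a three-carbon chain, running from C7 through C2 to C1, with a double bond between C2 and C1. On the right, S5 holds that chain through C1, C6 has its double bond to O8, and the chain's double bond lies between C7 and C2.

B: Which bonds have to change between those two drawings?

A: S5-C1 forms and O8-C7 breaks. C6-O8 rises to a double bond, and S5-C6 drops to a single bond. Along the chain, C7-C2 rises to a double bond and C2-C1 drops to a single bond.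

A: The step drawn here, read from left to right, is a concerted [3,3] rearrangement of an O-allylic thiono compound to the S-allylic thiolo compound.

B: Where do the structures come from?

A: The saddle point and the minima on both sides were optimised at B3LYP-D3(BJ)/def2-SVP. At the saddle point the reacting atoms form a ring of six atoms, in a boat shape. Every other level is a single point on those structures.

B: How high is the barrier on them, and what does each of the other levels give?

A: The setting, unless another is named: electronic energy, B3LYP-D3(BJ)/def2-SVP, the gas phase; a barrier is measured from the reactant at its lowest located minimum. The calculation starts from a barrier of 27.5 kcal/mol at B3LYP-D3(BJ)/def2-SVP in the gas phase, in electronic energy, above the reactant at its lowest located minimum.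

B: Take the other basis sets in turn.

A: The first single point gives a barrier of 25.9 kcal/mol at B3LYP-D3(BJ)/6-31G(d)//B3LYP-D3(BJ)/def2-SVP in the gas phase, in electronic energy, above the reactant at its lowest located minimum. Next comes a barrier of 25.9 kcal/mol at B3LYP-D3(BJ)/def2-TZVP//B3LYP-D3(BJ)/def2-SVP in the gas phase, in electronic energy, above the reactant at its lowest located minimum.

B: And the remaining three levels, one functional after another?

A: Here the step stands at a barrier of 30.4 kcal/mol at PBE0-D3(BJ)/def2-SVP//B3LYP-D3(BJ)/def2-SVP in the gas phase, in electronic energy, above the reactant at its lowest located minimum. Then there is a barrier of 31.5 kcal/mol at ωB97X-D/6-311+G(d,p)//B3LYP-D3(BJ)/def2-SVP in the gas phase, in electronic energy, above the reactant at its lowest located minimum. The list closes with a barrier of 32.6 kcal/mol at ωB97M-V/def2-TZVP//B3LYP-D3(BJ)/def2-SVP in the gas phase, in electronic energy, above the reactant at its lowest located minimum.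

B: Now the two ends of the step. What separates them, level by level?

A: The geometry's own level has a reaction energy of -10.5 kcal/mol at B3LYP-D3(BJ)/def2-SVP in the gas phase, in electronic energy, between the reactant and the product, each at its lowest located minimum. Among the basis sets there is a reaction energy of -10.6 kcal/mol at B3LYP-D3(BJ)/6-31G(d)//B3LYP-D3(BJ)/def2-SVP in the gas phase, in electronic energy, between the reactant and the product, each at its lowest located minimum, and next to it a reaction energy of -12.9 kcal/mol at B3LYP-D3(BJ)/def2-TZVP//B3LYP-D3(BJ)/def2-SVP in the gas phase, in electronic energy, between the reactant and the product, each at its lowest located minimum. The other three give a reaction energy of -10.4 kcal/mol at PBE0-D3(BJ)/def2-SVP//B3LYP-D3(BJ)/def2-SVP in the gas phase, in electronic energy, between the reactant and the product, each at its lowest located minimum, then a reaction energy of -12.2 kcal/mol at ωB97X-D/6-311+G(d,p)//B3LYP-D3(BJ)/def2-SVP in the gas phase, in electronic energy, between the reactant and the product, each at its lowest located minimum. The list ends with a reaction energy of -12.0 kcal/mol at ωB97M-V/def2-TZVP//B3LYP-D3(BJ)/def2-SVP in the gas phase, in electronic energy, between the reactant and the product, each at its lowest located minimum.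

B: Back to the barrier. How large is each shift against the geometry's own level, in that order?

A: Begin with the two basis sets. In electronic energy in the gas phase, the change from B3LYP-D3(BJ)/def2-SVP to B3LYP-D3(BJ)/6-31G(d)//B3LYP-D3(BJ)/def2-SVP lowers the barrier, counted from the reactant at its lowest located minimum, by 1.6 kcal/mol. Beside it, in electronic energy in the gas phase, the change from B3LYP-D3(BJ)/def2-SVP to B3LYP-D3(BJ)/def2-TZVP//B3LYP-D3(BJ)/def2-SVP lowers the barrier, counted from the reactant at its lowest located minimum, by 1.6 kcal/mol.

B: And the remaining three?

A: The first of them is this: in electronic energy in the gas phase, the change from B3LYP-D3(BJ)/def2-SVP to PBE0-D3(BJ)/def2-SVP//B3LYP-D3(BJ)/def2-SVP raises the barrier, counted from the reactant at its lowest located minimum, by 2.9 kcal/mol. For the second, in electronic energy in the gas phase, the change from B3LYP-D3(BJ)/def2-SVP to ωB97X-D/6-311+G(d,p)//B3LYP-D3(BJ)/def2-SVP raises the barrier, counted from the reactant at its lowest located minimum, by 4.0 kcal/mol. For the third, in electronic energy in the gas phase, the change from B3LYP-D3(BJ)/def2-SVP to ωB97M-V/def2-TZVP//B3LYP-D3(BJ)/def2-SVP raises the barrier, counted from the reactant at its lowest located minimum, by 5.1 kcal/mol.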